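At the reactant end of the path no bond has started to change, and the two molecules are still separate; the step as drawn runs `CC(=O)/[CH:3]=[N+:8](\C)[CH2-:6].N#C/[CH:5]=[CH:7]/C#N>>CC(=O)[C@@H:3]1[N:8](C)[CH2:6][C@H:7](C#N)[C@H:5]1C#N`. As drawn, from left to right, this step is a 1,3-dipolar cycloaddition of an azomethine ylide to an alkene.

The ylide is `[CH2-:6]/[N+:8](C)=[CH:3]/C(C)=O`, and its reacting part is a chain of three atoms with nitrogen in the middle: C3, N8 and C6. N8 carries the formal plus charge and a methyl group. It is drawn with a double bond to C3 and a single bond to C6. C6 is a methylene end, with the formal minus charge and two hydrogens. C3 bears one hydrogen and an acetyl group, whose carbonyl carbon is bonded directly to C3. The two ends of the ylide therefore differ: one carries a ketone group, and the other carries none.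

The alkene is `N#C/[CH:5]=[CH:7]/C#N`. Its double bond joins C5 and C7, and each of these carbons bears one hydrogen and one cyano group. The two cyano groups stand trans across the double bond as drawn, and the two alkene carbons carry the same groups.

Reading across the arrow, C3-C5 forms, and this new bond joins the carbon bearing the acetyl group to one carbon bearing a cyano group. C6-C7 forms as well, and this new bond joins the methylene end to the other carbon bearing a cyano group. C5-C7 drops to a single bond.

The product is `CC(=O)[C@H:3]1[C@H:5](C#N)[C@@H:7](C#N)[CH2:6][N:8]1C`, a five-membered ring that runs N8, C3, C5, C7, C6 and back to N8. It has no formal charges: N8 now has three single bonds, to C3, to C6 and to its methyl group. The acetyl group sits on C3, next to N8. The two cyano groups sit on the neighbouring ring carbons C5 and C7, and C6 remains a methylene group beside N8. The product is drawn with a defined configuration at C3, C5 and C7. No atom leaves: everything in the two starting molecules ends up in this one ring compound.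

How far a bond has come means the share that it has made of its change in Wiberg bond order between the path's two ends; energies are electronic, at B3LYP-D3(BJ)/def2-SVP, in the gas phase, counted from the complex of the two partners. 1.3 kcal/mol is the barrier, -35.7 kcal/mol the reaction energy. The saddle point in numbers: C3-C5 2.47 Å (bond order 0.23) and C6-C7 2.32 Å (bond order 0.29). On the mean the two forming bonds have come 20% of their way at the saddle point; the 258 steps of its class computed alike show a median of 27%, eight of ten between 20% and 30%: this step lies at the lower edge of that span, within a point of its end. Cut in two at their median reaction energy, -43.0 kcal/mol, these steps stand so: the more downhill half has its saddle points at a median of 26%, the other half at 27%: within a point of each other: in this class the two halves do not part; this step is of the less downhill half. Three classes, computed alike and ordered by their median reaction energies, each with that median and, behind it, the median of how far the bonds have come at its saddle points: this step's own class, 258 steps: -43.0 kcal/mol, 27%; 37 steps of the kind a transfer of two hydrogens from formic acid to an imine, drawn as one step: -17.3 kcal/mol, 50%; 34 steps of the kind a Nazarov cyclisation: -2.8 kcal/mol, 45%. A next step of this step's class has 7 points to allow for around the class's median: eight of ten or more of its steps keep within that. For steps much like this one the more reliable ωB97M-V/def2-TZVP puts the reaction energy about 12 kcal/mol lower than B3LYP-D3(BJ)/def2-SVP does, which would make it about -48 kcal/mol for this step. At ωB97M-V/def2-TZVP the median reaction energy for this step's class would be about -52 kcal/mol in place of -43.0 kcal/mol.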